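`CC(=O)c1ccc([C@@H:6]2[CH:2]=[CH:5][CH2:7][S:4]2(=O)=O)cc1`

C6 carries an aryl ring with an acetyl group at its para position and is bonded to S4, which also holds two oxygens and the methylene carbon C7. C2 and C5 share the ring's double bond, with C2 joined to C6 and C5 joined to C7. The step as drawn is `CC(=O)c1ccc([C@@H:6]2[CH:2]=[CH:5][CH2:7][S:4]2(=O)=O)cc1>>CC(=O)c1ccc(/[CH:6]=[CH:2]\[CH:5]=[CH2:7])cc1.O=[S:4]=O`.

The step drawn here, read from left to right, is a cheletropic loss of sulfur dioxide from a 3-sulfolene to a diene.

S4 leaves with both oxygens as sulfur dioxide: C6-S4 and C7-S4 break, C6-C2 and C5-C7 each rise to a double bond, and C2-C5 drops to a single bond. The forecaster reasoned that C6 would take on radical or allylic character as C6-S4 broke. It thought that conjugation with the aryl ring would stabilise this benzylic position. The forecaster assumed that the acetyl group would change little. The barrier should then lie somewhat under that of the unsubstituted ring. The forecaster judged that the fragments would end up higher in electronic energy than the ring. Two carbon-sulfur sigma bonds would be traded for one carbon-carbon pi bond and the gain in sulfur-oxygen bonding as sulfur dioxide relaxed. Conjugation of the new diene with the aryl ring should help, but the cis geometry at C6-C2 should cost part of that gain.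

Barriers are counted from the reactant at its lowest located minimum; unless something else is named they are given in electronic energy, in the gas phase, at ωB97M-V/def2-TZVP//B3LYP-D3(BJ)/def2-SVP. The calculation gives a 34.3 kcal/mol barrier in electronic energy above the reactant at its lowest located minimum at ωB97M-V/def2-TZVP//B3LYP-D3(BJ)/def2-SVP in the gas phase. The blind forecast of 29.0 kcal/mol for the barrier in electronic energy above the reactant at its lowest located minimum at ωB97M-V/def2-TZVP//B3LYP-D3(BJ)/def2-SVP in the gas phase lies 5.3 kcal/mol under the calculated value.

Thermal corrections come next, one term at a time, on the same structures. The first of them yields a 32.4 kcal/mol barrier in electronic energy with zero-point energy above the reactant at its lowest located minimum at ωB97M-V/def2-TZVP//B3LYP-D3(BJ)/def2-SVP in the gas phase. The enthalpy of activation is the heat content of the saddle point minus that of the reactant, with the vibrational, rotational and translational terms included at a given temperature. This quantity comes out as a 32.7 kcal/mol barrier in enthalpy above the reactant at its lowest located minimum at ωB97M-V/def2-TZVP//B3LYP-D3(BJ)/def2-SVP in the gas phase. Then comes a 32.2 kcal/mol barrier in free energy (harmonic, 1 atm) above the reactant at its lowest located minimum at ωB97M-V/def2-TZVP//B3LYP-D3(BJ)/def2-SVP in the gas phase. Another treatment of the low modes brings a 32.0 kcal/mol barrier in free energy (low modes after Grimme, 1 atm) above the reactant at its lowest located minimum at ωB97M-V/def2-TZVP//B3LYP-D3(BJ)/def2-SVP in the gas phase. A change of standard state leads to a 32.0 kcal/mol barrier in free energy (low modes after Grimme, 1 M) above the reactant at its lowest located minimum at ωB97M-V/def2-TZVP//B3LYP-D3(BJ)/def2-SVP in the gas phase.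

The same structures also serve for other functionals and basis sets. The barrier in electronic energy above the reactant at its lowest located minimum in the gas phase, always with the saddle point and the minima on both sides as optimised at B3LYP-D3(BJ)/def2-SVP, comes to 18.9 kcal/mol at B3LYP-D3(BJ)/def2-SVP, 26.6 kcal/mol at PBE0-D3(BJ)/def2-SVP, 29.5 kcal/mol at ωB97X-D/6-311+G(d,p), 33.8 kcal/mol at ωB97X-D/def2-TZVP and 34.3 kcal/mol at ωB97M-V/def2-TZVP. Relative to the start of that series, in electronic energy in the gas phase, the change from B3LYP-D3(BJ)/def2-SVP to ωB97X-D/def2-TZVP//B3LYP-D3(BJ)/def2-SVP raises the barrier, counted from the reactant at its lowest located minimum, by 14.8 kcal/mol.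

Last comes the medium around the molecule. Going from the gas phase to a conductor-like polarizable continuum model of acetonitrile at B3LYP-D3(BJ)/def2-SVP, in electronic energy, raises the barrier, counted from the reactant at its lowest located minimum, by 1.6 kcal/mol. Turning to another solvent, going from the gas phase to a conductor-like polarizable continuum model of toluene at B3LYP-D3(BJ)/def2-SVP, in electronic energy, moves the barrier, counted from the reactant at its lowest located minimum, by 0.9 kcal/mol, which counts as about the same.

The step leads to the diene and sulfur dioxide. For this change the calculation arrives at a 13.8 kcal/mol reaction energy in electronic energy between the minima at the two ends of the path at ωB97M-V/def2-TZVP//B3LYP-D3(BJ)/def2-SVP in the gas phase. A second way of counting yields a 15.8 kcal/mol reaction energy in electronic energy between the separate, relaxed molecules of the two sides at ωB97M-V/def2-TZVP//B3LYP-D3(BJ)/def2-SVP in the gas phase. The blind forecast of 16.0 kcal/mol for the reaction energy in electronic energy between the separate, relaxed molecules of the two sides at ωB97M-V/def2-TZVP//B3LYP-D3(BJ)/def2-SVP in the gas phase lies 0.2 kcal/mol over the calculated value and counts as a hit.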